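How high is the barrier of the step `c1ccc([NH2+:9][BH3-:7])cc1.C/[CH:4]=[N:1]/C>>c1ccc([NH:9][BH2:7])cc1.C[CH2:4][NH:1]C`, and how far does that number differ from one level of theory to the next?

H9-N1 and H7-C4 have to form, while H9-N9 and B7-H7 have to break. H9 starts on N9 and ends on N1; H7 starts on B7 and ends on C4. C4-N1 drops to a single bond. N9 keeps its phenyl ring and one further hydrogen, and B7 keeps two hydrogens. The formal charges on N9 and B7 in the drawn left side are gone on the right. As drawn, from left to right, this step is a transfer of two hydrogens from an amine borane to an imine.

The saddle point and the minima on both sides were optimised at B3LYP-D3(BJ)/def2-SVP, and every other level below is a single point on those geometries. What is the barrier at the geometry's own level, what is the reaction energy, and what becomes of each number at the other levels?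

What follows is electronic energy at B3LYP-D3(BJ)/def2-SVP in the gas phase wherever nothing else is named, with each barrier counted from the separated molecules. The calculation gives a barrier in electronic energy above the separated molecules at B3LYP-D3(BJ)/def2-SVP in the gas phase that comes to 2.6 kcal/mol. Beside it stands a reaction energy in electronic energy between the separate, relaxed molecules of the two sides at B3LYP-D3(BJ)/def2-SVP in the gas phase that comes to -30.6 kcal/mol.

Begin with the two levels that lack the dispersion term, one basis set after the other. The first of them yields a barrier in electronic energy above the separated molecules at B3LYP/6-31G(d)//B3LYP-D3(BJ)/def2-SVP in the gas phase that comes to 12.5 kcal/mol. With that barrier comes a reaction energy in electronic energy between the separate, relaxed molecules of the two sides at B3LYP/6-31G(d)//B3LYP-D3(BJ)/def2-SVP in the gas phase that comes to -29.7 kcal/mol. As a shift, in electronic energy in the gas phase, the change from B3LYP-D3(BJ)/def2-SVP to B3LYP/6-31G(d)//B3LYP-D3(BJ)/def2-SVP raises the barrier, counted from the separated molecules, by 9.9 kcal/mol.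

The second shares its basis set with the geometry's own level and returns a barrier in electronic energy above the separated molecules at B3LYP/def2-SVP//B3LYP-D3(BJ)/def2-SVP in the gas phase that comes to 10.2 kcal/mol. Its companion is a reaction energy in electronic energy between the separate, relaxed molecules of the two sides at B3LYP/def2-SVP//B3LYP-D3(BJ)/def2-SVP in the gas phase that comes to -31.2 kcal/mol. The dispersion term has a shift of its own: at B3LYP-D3(BJ)/def2-SVP, in electronic energy, the D3(BJ) dispersion term lowers the barrier, counted from the separated molecules, by 7.6 kcal/mol.

Now the dispersion term stays and the basis set changes. These single points have a barrier in electronic energy above the separated molecules at B3LYP-D3(BJ)/def2-TZVP//B3LYP-D3(BJ)/def2-SVP in the gas phase that comes to 7.0 kcal/mol. Alongside stands a reaction energy in electronic energy between the separate, relaxed molecules of the two sides at B3LYP-D3(BJ)/def2-TZVP//B3LYP-D3(BJ)/def2-SVP in the gas phase that comes to -28.5 kcal/mol. As a shift, in electronic energy in the gas phase, the change from B3LYP-D3(BJ)/def2-SVP to B3LYP-D3(BJ)/def2-TZVP//B3LYP-D3(BJ)/def2-SVP raises the barrier, counted from the separated molecules, by 4.4 kcal/mol.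

Two levels remain, each with a name of its own for both parts. One of them yields a barrier in electronic energy above the separated molecules at M06-2X/6-311+G(d,p)//B3LYP-D3(BJ)/def2-SVP in the gas phase that comes to 8.8 kcal/mol. Its companion is a reaction energy in electronic energy between the separate, relaxed molecules of the two sides at M06-2X/6-311+G(d,p)//B3LYP-D3(BJ)/def2-SVP in the gas phase that comes to -31.4 kcal/mol. As a shift, in electronic energy in the gas phase, the change from B3LYP-D3(BJ)/def2-SVP to M06-2X/6-311+G(d,p)//B3LYP-D3(BJ)/def2-SVP raises the barrier, counted from the separated molecules, by 6.2 kcal/mol.

The remaining level returns a barrier in electronic energy above the separated molecules at ωB97M-V/def2-TZVP//B3LYP-D3(BJ)/def2-SVP in the gas phase that comes to 10.2 kcal/mol. With that barrier comes a reaction energy in electronic energy between the separate, relaxed molecules of the two sides at ωB97M-V/def2-TZVP//B3LYP-D3(BJ)/def2-SVP in the gas phase that comes to -28.9 kcal/mol. As a shift, in electronic energy in the gas phase, the change from B3LYP-D3(BJ)/def2-SVP to ωB97M-V/def2-TZVP//B3LYP-D3(BJ)/def2-SVP raises the barrier, counted from the separated molecules, by 7.6 kcal/mol.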